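`CC(C)(C)[N+:1]([B-:5](F)(F)[CH2:4][CH:3]=[CH2:8])=[CH2:6]`

As someone who makes molecules, I start at one spot: the group on N1. Five groups are tried there: tert-butyl, 1,3-dioxolan-2-yl, isopropyl, methyl and cyanomethyl. The tert-butyl member shows the reaction as drawn: `CC(C)(C)[N+:1]([B-:5](F)(F)[CH2:4][CH:3]=[CH2:8])=[CH2:6]>>CC(C)(C)[N:1]([B:5](F)F)[CH2:6][CH2:8][CH:3]=[CH2:4]`.

Read the reactant from the nitrogen outward. N1 carries a positive charge and has a double bond to the methylene carbon C6. It also holds B5, which carries a negative charge and two fluorines. B5 in turn holds a three-carbon chain, C4, C3 and C8, with its double bond between C3 and C8. In the product, C8-C6 is the new bond and C4-B5 is lost. C3-C4 rises to a double bond, while C8-C3 and N1-C6 each drop to a single bond. The product as drawn carries no formal charges, and its boron holds two fluorines and N1. In all five members the reacting atoms form a ring of six atoms at the transition state. The group that varies stands outside that ring, attached to N1.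

In every member, N1 holds the group through a carbon atom. Three groups contain carbon and hydrogen alone: that carbon bears three hydrogens in methyl, two methyl groups in isopropyl and three methyl groups in tert-butyl, as in `C=CC[B-](F)(F)[N+](=C)C`, `C=CC[B-](F)(F)[N+](=C)C(C)C` and `C=CC[B-](F)(F)[N+](=C)C(C)(C)C`. The other two contain further elements. In `C=CC[B-](F)(F)[N+](=C)C1OCCO1` that carbon bears two oxygens and belongs to a ring of five atoms. In `C=CC[B-](F)(F)[N+](=C)CC#N` it is a methylene carbon bearing a cyano group.

How high is the climb for each group, and which other quantity moves along with it? Unless something else is named, barriers are counted from the reactant at its lowest located minimum and given in electronic energy, in the gas phase, at ωB97M-V/def2-TZVP//B3LYP-D3(BJ)/def2-SVP. Across the five members, the calculation comes out in rising order of the barrier in electronic energy above the reactant at its lowest located minimum at ωB97M-V/def2-TZVP//B3LYP-D3(BJ)/def2-SVP in the gas phase: the cyanomethyl member, 6.7 kcal/mol, and the 1,3-dioxolan-2-yl member, 6.9 kcal/mol, about the same; the methyl member, 8.7 kcal/mol; the isopropyl member, 10.4 kcal/mol; the tert-butyl member, 11.6 kcal/mol. The five span a range of 4.9 kcal/mol between the lowest and the highest value of the barrier in electronic energy above the reactant at its lowest located minimum at ωB97M-V/def2-TZVP//B3LYP-D3(BJ)/def2-SVP in the gas phase in the series.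

How much energy does the whole step give back? In rising order of the reaction energy in electronic energy between the reactant and the product, each at its lowest located minimum at ωB97M-V/def2-TZVP//B3LYP-D3(BJ)/def2-SVP in the gas phase: the 1,3-dioxolan-2-yl member, -27.9 kcal/mol, and the cyanomethyl member, -27.7 kcal/mol, about the same; the methyl member, -24.6 kcal/mol; the isopropyl member, -23.1 kcal/mol, and the tert-butyl member, -22.4 kcal/mol, about the same. Does the reaction energy go along with the barrier here? Among the five members, in every pair that differs in both, the lower barrier in electronic energy above the reactant at its lowest located minimum at ωB97M-V/def2-TZVP//B3LYP-D3(BJ)/def2-SVP in the gas phase goes with the lower reaction energy between the reactant and the product, each at its lowest located minimum; in one further pair the barrier differs though the reaction energy does not.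

Now the bonds themselves. How far have the two bonds come at the saddle point? By bond order is meant the Wiberg bond order in the IAO basis, at B3LYP-D3(BJ)/def2-SVP. In this reaction, the transition state is early in all five members. Member by member, the two forming and breaking bonds have made 38% of their change in bond order on average at the transition state of the tert-butyl member, and the two forming and breaking bonds have made 32% of their change in bond order on average at the transition state of the 1,3-dioxolan-2-yl member. Next, the two forming and breaking bonds have made 39% of their change in bond order on average at the transition state of the isopropyl member, and the two forming and breaking bonds have made 35% of their change in bond order on average at the transition state of the methyl member. Finally, the two forming and breaking bonds have made 26% of their change in bond order on average at the transition state of the cyanomethyl member.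

The distances come next. The optimised structures have C8-C6 at 2.10 Å and C4-B5 at 1.82 Å at the transition state of the tert-butyl member, C8-C6 at 2.13 Å and C4-B5 at 1.77 Å at the transition state of the 1,3-dioxolan-2-yl member and C8-C6 at 2.07 Å and C4-B5 at 1.83 Å at the transition state of the isopropyl member. The remaining two have C8-C6 at 2.11 Å and C4-B5 at 1.80 Å at the transition state of the methyl member and C8-C6 at 2.22 Å and C4-B5 at 1.74 Å at the transition state of the cyanomethyl member. Does the C8-C6 distance at the transition state go along with the barrier? Among the five members, in every pair that differs in both, the lower barrier in electronic energy above the reactant at its lowest located minimum at ωB97M-V/def2-TZVP//B3LYP-D3(BJ)/def2-SVP in the gas phase goes with the longer C8-C6 distance at the transition state; in four further pairs the barrier differs though that distance does not. And does the C4-B5 distance at the transition state go along with the barrier? Among the five members, in every pair that differs in both, the lower barrier in electronic energy above the reactant at its lowest located minimum at ωB97M-V/def2-TZVP//B3LYP-D3(BJ)/def2-SVP in the gas phase goes with the shorter C4-B5 distance at the transition state; in four further pairs the barrier differs though that distance does not.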